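`C[C:3](Br)=[CH2:1].C[C:2](=[O:6])[O:8][OH:4]>>C[C@:3]1(Br)[CH2:1][O:4]1.C[C:2]([OH:6])=[O:8]`

`C[C:3](C)=[CH2:1].C[C:2](=[O:6])[O:8][OH:4]>>C[C:3]1(C)[CH2:1][O:4]1.C[C:2]([OH:6])=[O:8]`

Read from left to right, both reactions drawn here are of one class: each is an epoxidation of an alkene by a peracid (the Prilezhaev reaction).

One group separates the two drawings: C3 carries a bromine atom in the bromo member and a second methyl group in the methyl member. That group sits directly on a reacting atom: C3, an alkene carbon that gains a bond in the reaction. In both alkenes, C3 also bears a methyl group and is double-bonded to the methylene end, C1. The oxidant in both is peracetic acid: C2 carries the carbonyl oxygen O6 and the oxygen O8, which is joined to O4, and O4 bears H4. C1-O4 and C3-O4 form, while O4-O8 and O4-H4 break. H4-O6 forms, C1-C3 drops to a single bond, C2-O6 drops to a single bond, and O8-C2 rises to a double bond. The products are an epoxide, with C1, C3 and O4 in a three-membered ring, and acetic acid.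

Each structure is the one optimised in the gas phase, with the solvent model added by a single-point calculation; the barriers are given in electronic energy, all of them at B3LYP-D3(BJ)/def2-SVP; gaps of 1.0 kcal/mol or less are left uncalled; the two barriers have the same kind of zero: the separated molecules.

In the gas phase, the bromo member has a barrier of 15.0 kcal/mol and the methyl member one of 10.9 kcal/mol: the methyl member has the lower barrier, by 4.1 kcal/mol.

In a conductor-like polarizable continuum model of toluene one finds a barrier of 14.1 kcal/mol for the bromo member and of 9.7 kcal/mol for the methyl member: the methyl member has the lower barrier, by 4.4 kcal/mol.

The bromo member's barrier moves by -0.9 kcal/mol from the gas phase to the conductor-like model of toluene, the methyl member's by -1.2 kcal/mol; the gap between the two, counted as the methyl member's barrier less the bromo member's, changes from -4.1 kcal/mol to -4.4 kcal/mol, by 0.3 kcal/mol.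

With 549 pairs of 402 reactions of this class counted, the same change of medium moves a barrier by 0.8 kcal/mol in the median and a pair's gap by 0.3 kcal/mol, sizes without sign; eight of ten gaps move by 0.7 kcal/mol or less; 388 of the pairs have a gap that is called in the gas phase: in the conductor-like model of toluene the order is kept in 357 of these, turned round in none and too close to call in 31; the count takes in this pair too.

If a further pair of this class is in question, the gap in the conductor-like model of toluene is estimated as the gap in the gas phase, plus or minus 0.7 kcal/mol in eight cases of ten; a barrier by itself moves by 0.8 kcal/mol in the median, at least twice as far as a gap (0.3 kcal/mol); none of these numbers says how accurate the continuum model is.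

This pair's own move of the gap, 0.3 kcal/mol, lies within the 0.7 kcal/mol that covers eight cases of ten; the order of the two holds, with the methyl member the lower in the gas phase as in the conductor-like model of toluene.

How often such an estimate holds was counted on some computed cases of the class; for further cases it may hold less often.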